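`COC(=O)[C:1](C(=O)OC)=[N+:7]=[N-:8].c1cc([C:5]#[CH:2])co1`

The bonds C1-C2 and N8-C5 have to form in `COC(=O)[C:1](C(=O)OC)=[N+:7]=[N-:8].c1cc([C:5]#[CH:2])co1>>COC(=O)[C:1]1(C(=O)OC)[N:7]=[N:8][C:5](c2ccoc2)=[CH:2]1`, and no bond has to break entirely. C1-N7 drops to a single bond. C2-C5 is triple in the alkyne and double in the product. C1 carries the two ester groups, C5 carries the furan ring and C2 carries the hydrogen. The new ring holds five atoms: C1, N7, N8, C5 and C2.

As drawn, from left to right, this step is a 1,3-dipolar cycloaddition of a diazo compound to an alkyne.

One saddle point lies between these two structures, and its height can be quoted as several numbers. Which kind of energy is meant, and from which zero is it counted? As a start, energies are given in electronic energy at ωB97M-V/def2-TZVP//B3LYP-D3(BJ)/def2-SVP in the gas phase and a barrier is counted from the separated molecules, unless something else is named. On this convention the calculation gives the step a barrier that comes to 20.4 kcal/mol in electronic energy above the separated molecules at ωB97M-V/def2-TZVP//B3LYP-D3(BJ)/def2-SVP in the gas phase.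

What does zero-point energy do to that figure? The saddle point carries a barrier that comes to 21.0 kcal/mol in electronic energy with zero-point energy above the separated molecules at ωB97M-V/def2-TZVP//B3LYP-D3(BJ)/def2-SVP in the gas phase. The barrier, counted from the separated molecules, moves by 0.6 kcal/mol when electronic energy with zero-point energy takes the place of electronic energy at B3LYP-D3(BJ)/def2-SVP in the gas phase: the two values count as about the same.

Enthalpy is the next kind of energy to ask about. The enthalpy of activation is the difference in enthalpy between the saddle point and the starting point of the count. Where does it place this step? The step shows a barrier that comes to 20.7 kcal/mol in enthalpy above the separated molecules at ωB97M-V/def2-TZVP//B3LYP-D3(BJ)/def2-SVP in the gas phase. The barrier, counted from the separated molecules, moves by 0.3 kcal/mol when enthalpy takes the place of electronic energy at B3LYP-D3(BJ)/def2-SVP in the gas phase: the two values count as about the same.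

And in free energy? With every mode treated harmonically, the step shows a barrier that comes to 32.6 kcal/mol in free energy (harmonic, 1 atm) above the separated molecules at ωB97M-V/def2-TZVP//B3LYP-D3(BJ)/def2-SVP in the gas phase. The barrier, counted from the separated molecules, rises by 12.2 kcal/mol when free energy (harmonic, 1 atm) takes the place of electronic energy at B3LYP-D3(BJ)/def2-SVP in the gas phase.

What does the treatment of the low modes change? With the low modes after Grimme, the step carries a barrier that comes to 34.2 kcal/mol in free energy (low modes after Grimme, 1 atm) above the separated molecules at ωB97M-V/def2-TZVP//B3LYP-D3(BJ)/def2-SVP in the gas phase. The barrier, counted from the separated molecules, rises by 13.8 kcal/mol when free energy (low modes after Grimme, 1 atm) takes the place of electronic energy at B3LYP-D3(BJ)/def2-SVP in the gas phase.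

The standard state remains to be settled. Both free energies so far take a pressure as their standard state. With a concentration as the standard state, the harmonic treatment gives a barrier that comes to 30.7 kcal/mol in free energy (harmonic, 1 M) above the separated molecules at ωB97M-V/def2-TZVP//B3LYP-D3(BJ)/def2-SVP in the gas phase. The low-mode treatment gives a barrier that comes to 32.3 kcal/mol in free energy (low modes after Grimme, 1 M) above the separated molecules at ωB97M-V/def2-TZVP//B3LYP-D3(BJ)/def2-SVP in the gas phase.

Every figure so far has its zero at the separated molecules. The two partners also form a complex, and a count can start there. Where does the saddle point stand from this second zero? In electronic energy the step has a barrier that comes to 28.6 kcal/mol in electronic energy above the complex of the two partners at ωB97M-V/def2-TZVP//B3LYP-D3(BJ)/def2-SVP in the gas phase. In enthalpy it has a barrier that comes to 27.6 kcal/mol in enthalpy above the complex of the two partners at ωB97M-V/def2-TZVP//B3LYP-D3(BJ)/def2-SVP in the gas phase. With every mode treated harmonically, it shows a barrier that comes to 30.6 kcal/mol in free energy (harmonic, 1 atm) above the complex of the two partners at ωB97M-V/def2-TZVP//B3LYP-D3(BJ)/def2-SVP in the gas phase. With the low modes after Grimme, it shows a barrier that comes to 29.7 kcal/mol in free energy (low modes after Grimme, 1 atm) above the complex of the two partners at ωB97M-V/def2-TZVP//B3LYP-D3(BJ)/def2-SVP in the gas phase.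

How far apart do the two zeros lie?

Counted from the complex of the two partners the barrier in electronic energy at B3LYP-D3(BJ)/def2-SVP in the gas phase is 9.7 kcal/mol higher than counted from the separated molecules. The depth of the complex is no sharp number here: in a double-zeta basis close partners borrow each other's basis functions, and that lowers both the complex and the transition state by a few kcal/mol against the separated molecules.

What remains is where the step leads.

The path shows a -29.7 kcal/mol reaction energy in electronic energy between the minima at the two ends of the path at B3LYP-D3(BJ)/def2-SVP in the gas phase.

The path ends in a -34.2 kcal/mol reaction energy in electronic energy between the minima at the two ends of the path at ωB97M-V/def2-TZVP//B3LYP-D3(BJ)/def2-SVP in the gas phase.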